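`CCC[C:6]([C-:5](C#N)[N+:9](c1ccccc1)=[CH2:1])=[O:3]`

A: One position varies in this series, the group on C6, and four groups are tried there: propyl, isopropyl, 1,3-dioxolan-2-yl and methoxymethyl.

B: Draw me one member before you tell me anything about it.

A: Take the propyl member: `CCC[C:6]([C-:5](C#N)[N+:9](c1ccccc1)=[CH2:1])=[O:3]>>CCC[C:6]1=[C:5](C#N)[N:9](c2ccccc2)[CH2:1][O:3]1`.

B: Read it for me. What do all four members share?

A: The reactant is drawn with a plus on N9 and a minus on C5. C1 is a methylene end on N9, and O3 is the carbonyl oxygen on C6. A cyano group stands on C5 and a phenyl group on N9 in every member. One new bond forms, C1-O3, and it closes the ring. As drawn, nothing breaks outright. C6-O3 drops to a single bond, C5-C6 rises to a double bond, and N9-C1 drops to a single bond.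

B: What ring do we end up with?

A: The product holds a five-membered ring with one nitrogen and one oxygen in it. Going round it, one meets C1, O3, C6, C5 and N9.

B: Does any member change the partners of the new bond?

A: In all four drawings the partners are C1 and O3, and the labels carry over unchanged from member to member.

B: Then where does the varied group sit relative to those two atoms?

A: It stays outside the ring, bonded to C6. C6 is the neighbour of O3, the atom that takes up the new bond. C1 and O3 themselves bear nothing that changes.

B: Show me the other three reactants.

A: The isopropyl member starts from `C=[N+](c1ccccc1)[C-](C#N)C(=O)C(C)C`, the 1,3-dioxolan-2-yl member from `C=[N+](c1ccccc1)[C-](C#N)C(=O)C1OCCO1`, and the methoxymethyl member from `C=[N+](c1ccccc1)[C-](C#N)C(=O)COC`.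

B: That last-but-one group has a ring of its own.

A: It does. The product there is `N#C[C:5]1=[C:6](C2OCCO2)[O:3][CH2:1][N:9]1c1ccccc1`, with the new ring and the ring of the group joined by the bond from C6.

B: How would you sort the four, going by the drawings alone?

A: Two ways. Look at the carbon attached to C6. In the propyl and methoxymethyl groups that carbon bears two hydrogens, and one chain goes on from it. In the isopropyl and 1,3-dioxolan-2-yl groups it bears one hydrogen and two branches. Then look at the elements. The propyl and isopropyl groups hold carbon and hydrogen alone, and they are the same three carbons joined differently. The methoxymethyl group has one oxygen, in the middle of a three-atom chain. The 1,3-dioxolan-2-yl group has two oxygens, both bonded to the carbon on C6.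

B: Then the open questions are plain enough. How high is the climb to the ring closure for each member? Does branching at that carbon separate the members? Does oxygen in the group separate them?

A: For the energies, here the level is ωB97M-V/def2-TZVP//B3LYP-D3(BJ)/def2-SVP in the gas phase, energies are told in electronic energy and a barrier is measured from the reactant at its lowest located minimum, save where something else is named. Start with the two groups of three carbons: the barrier in electronic energy above the reactant at its lowest located minimum at ωB97M-V/def2-TZVP//B3LYP-D3(BJ)/def2-SVP in the gas phase for the isopropyl member, 6.1 kcal/mol, is higher than that for the propyl member, 4.2 kcal/mol.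

B: Now the two branched groups, side by side.

A: The barrier in electronic energy above the reactant at its lowest located minimum at ωB97M-V/def2-TZVP//B3LYP-D3(BJ)/def2-SVP in the gas phase for the isopropyl member, 6.1 kcal/mol, and that for the 1,3-dioxolan-2-yl member, 5.2 kcal/mol, are about the same.

B: And the two groups that contain oxygen?

A: The barrier in electronic energy above the reactant at its lowest located minimum at ωB97M-V/def2-TZVP//B3LYP-D3(BJ)/def2-SVP in the gas phase for the 1,3-dioxolan-2-yl member, 5.2 kcal/mol, and that for the methoxymethyl member, 5.4 kcal/mol, are about the same.

B: What is the span over all four?

A: The series covers a range of 1.9 kcal/mol between the lowest and the highest value of the barrier in electronic energy above the reactant at its lowest located minimum at ωB97M-V/def2-TZVP//B3LYP-D3(BJ)/def2-SVP in the gas phase in the series.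

B: Let us take one other quantity at a time. What does the ring closure give in reaction energy across the four?

A: In rising order of the reaction energy in electronic energy between the reactant and the product, each at its lowest located minimum at ωB97M-V/def2-TZVP//B3LYP-D3(BJ)/def2-SVP in the gas phase: the propyl member, -13.7 kcal/mol; the isopropyl member, -12.0 kcal/mol, and the 1,3-dioxolan-2-yl member, -11.7 kcal/mol, and the methoxymethyl member, -11.4 kcal/mol, about the same.

B: Next, the bond that forms. How far has C1-O3 come at the transition state in each member?

A: Here we need a measure of bonding: bond orders are Wiberg bond orders in the IAO basis, at B3LYP-D3(BJ)/def2-SVP. For the two groups of carbon and hydrogen, C1-O3 has covered 32% of the way to its product bond order at the transition state of the propyl member, and C1-O3 has covered 31% of the way to its product bond order at the transition state of the isopropyl member. For the two groups with oxygen, C1-O3 has covered 35% of the way to its product bond order at the transition state of the 1,3-dioxolan-2-yl member, and C1-O3 has covered 33% of the way to its product bond order at the transition state of the methoxymethyl member.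

B: Where does that place the saddle point along the path?

A: The transition state is early in all four members.

B: One quantity remains, the distance between the two closing atoms. What does the geometry say for each member?

A: The optimised structures of the two groups of carbon and hydrogen show a C1-O3 distance of 2.06 Å at the transition state of the propyl member and a C1-O3 distance of 2.06 Å at the transition state of the isopropyl member. Those of the two groups with oxygen show a C1-O3 distance of 2.01 Å at the transition state of the 1,3-dioxolan-2-yl member and a C1-O3 distance of 2.04 Å at the transition state of the methoxymethyl member.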